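`CC(C)O[C@@H:7]1[C:9](C)=[CH:6][S:3]1>>CC(C)O/[CH:7]=[C:9](\C)[CH:6]=[S:3]`

`C[C:9]1=[CH:6][S:3][C@H:7]1c1ccc([N+](=O)[O-])cc1>>C/[C:9]([CH:6]=[S:3])=[CH:7]\c1ccc([N+](=O)[O-])cc1`

The two reactions drawn here belong to one class: read from left to right, each is a four-electron ring opening of a 2H-thiete.

Same in both: the isopropoxy member and the 4-nitrophenyl member each start from a four-membered thiete ring, with one sulfur atom, three carbons and one ring double bond. Going round the ring, S3 is joined to C6, C6 to C9 by a double bond, C9 to C7 by a single bond, and C7 back to S3. C6 carries a hydrogen, C9 a methyl group, and C7 a hydrogen plus the group that varies. One bond breaks, S3-C7, and the ring opens. No new bond forms between atoms that were apart. In the drawn products S3-C6 rises to a double bond, C9-C7 rises to a double bond, and C6-C9 drops to a single bond. The one change between the members is the group on C7: an isopropoxy group, bound through its oxygen, in the isopropoxy member, and a 4-nitrophenyl ring, bound through a ring carbon, in the 4-nitrophenyl member. It sits directly on an end of the breaking bond and stays on C7. Each product is an open chain: a thioaldehyde end at S3 and C6, then C9 with its methyl group, then a carbon-carbon double bond out to C7, which carries the varied group.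

Both members' barriers are counted from the reactant at its lowest located minimum; gaps of 1.0 kcal/mol or less are left uncalled; electronic energy and the gas phase apply to every barrier here; each structure is the one optimised at B3LYP-D3(BJ)/def2-SVP, whatever the level of its energy.

The isopropoxy member's barrier stands at 8.8 kcal/mol and the 4-nitrophenyl member's at 20.0 kcal/mol at B3LYP-D3(BJ)/def2-SVP; the gap is 11.2 kcal/mol, and the lower barrier is the isopropoxy member's.

At ωB97M-V/def2-TZVP, the isopropoxy member has a barrier of 14.4 kcal/mol and the 4-nitrophenyl member one of 28.0 kcal/mol: the two lie 13.6 kcal/mol apart, and the isopropoxy member has the lower barrier.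

With the change of level the isopropoxy member's barrier moves by +5.6 kcal/mol and the 4-nitrophenyl member's by +8.0 kcal/mol; the gap between the two, counted as the 4-nitrophenyl member's barrier less the isopropoxy member's, changes from +11.2 kcal/mol to +13.6 kcal/mol, by 2.4 kcal/mol.

Across 120 counted pairs of 97 reactions in this class, a gap moves by 0.7 kcal/mol in the median where a barrier moves by 6.1 kcal/mol (sizes alone), and by 1.7 kcal/mol or less in eight pairs of ten; of the 76 pairs whose gap is called at B3LYP-D3(BJ)/def2-SVP, the order at ωB97M-V/def2-TZVP is the same in 70, the reverse in none and too close to call in 6; this pair is one of those counted.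

For a further pair of this class, take the gap at B3LYP-D3(BJ)/def2-SVP as the estimate of the gap at ωB97M-V/def2-TZVP, usually to within 1.7 kcal/mol; a single barrier is another matter: its median move, 6.1 kcal/mol, is at least twice the gap's, 0.7 kcal/mol; these numbers leave aside how near either level comes to the truth.

For this pair the gap's move is 2.4 kcal/mol: beyond the 1.7 kcal/mol that covers eight cases of ten; the pair's order holds: the isopropoxy member has the lower barrier at B3LYP-D3(BJ)/def2-SVP and at ωB97M-V/def2-TZVP.

How often such an estimate holds was counted on some computed cases of the class; for further cases it may hold less often.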